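At the reactant end of the path, before any bond has started to change, the molecule is `C[C@@:6]1(C(F)(F)F)[CH2:4][O:1][C:2]1=O`, a four-membered ring of the atoms C6, C4, O1 and C2. The whole step as drawn is `C[C@@:6]1(C(F)(F)F)[CH2:4][O:1][C:2]1=O>>C[C:6](C(F)(F)F)=[CH2:4].O=[C:2]=[O:1]`. As drawn, from left to right, this step is a loss of carbon dioxide from a beta-lactone ([2+2] cycloreversion to an alkene).

Each ring atom has its own role in the reactant. C2 is the carbonyl carbon: it carries an oxygen outside the ring by a double bond, and within the ring it is singly bonded to O1 and to C6. O1 is the ring oxygen of the lactone, linking C2 to C4. C4 is a methylene carbon, bonded to O1, to C6 and to two hydrogens. C6 is a quaternary carbon: besides its ring bonds to C4 and C2, it bears a methyl group and a trifluoromethyl group. These four different substituents make C6 a stereocentre, drawn with one defined configuration.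

All the substituents of the ring therefore stand on one atom, C6. The methyl group and the trifluoromethyl group are both directly attached to it, and each lies two bonds from C2 and two bonds from C4. C4 bears hydrogen alone beyond its ring bonds, C2 bears its carbonyl oxygen alone, and O1 bears nothing.

Two ring bonds break: C6-C2 and C4-O1. These two bonds share no atom. The other two ring bonds remain and change in order: C6-C4 rises to a double bond, and O1-C2 rises to a double bond. The ring thus comes apart into two fragments, each holding two of its atoms, and one molecule gives two.

One fragment holds C6 and C4. It keeps the methyl group and the trifluoromethyl group on C6 and the two hydrogens on C4, and it is the alkene `[CH2:4]=[C:6](C)C(F)(F)F`, with a methylene end at C4. C6 is no longer a stereocentre in this alkene. The other fragment holds C2, O1 and the former carbonyl oxygen, and it is `O=[C:2]=[O:1]`, with C2 doubly bonded to each oxygen. No hydrogen moves between atoms in this step, and no group changes its carbon.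

Energies are electronic, at B3LYP-D3(BJ)/def2-SVP in the gas phase, counted from the minimum at the reactant end of the path; how far a bond has come means the share made of its change in Wiberg bond order between the path's two ends. 40.2 kcal/mol is the barrier, -16.9 kcal/mol the reaction energy. The saddle point has C6-C2 at 1.89 Å (bond order 0.44) and C4-O1 at 2.02 Å (bond order 0.30). 59%: so far, on the mean, the two breaking bonds have come at the saddle point; over 142 steps of the class, computed alike, the median is 59%, and the middle eight tenths run from 57% to 60%: this step lies at that median. Up to a reaction energy of -14.7 kcal/mol, their median, these steps make up the more downhill half, with saddle points at a median of 59%; the other half at 59%: within a point of each other: in this class the two halves do not part; this step is of the more downhill half. Three classes, computed alike and ordered by their median reaction energies, each with that median and, behind it, the median of how far the bonds have come at its saddle points: 3,848 steps of the kind a Diels-Alder reaction: -34.9 kcal/mol, 35%; this step's own class, 142 steps: -14.7 kcal/mol, 59%; 46 steps of the kind a 1,3-shift of a silyl group from nitrogen to oxygen: +9.2 kcal/mol, 51%. Over the steps of this step's class the bond in C6-C2's place is the further along at the saddle point in 0 of every 100, the one in C4-O1's place in 98; in 2 the two are level or no call can be made; in this step C4-O1 is the further along. A next step of this step's class has 2 points to allow for around the class's median: eight of ten or more of its steps keep within that.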